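Which bonds have to be made and which broken, and between which labelled atoms? You can read them off the reaction as drawn: `CC[C:4]#[N+:1][CH2-:3].C/[CH:7]=[N:2]/C>>CC[C:4]1=[N:1][CH2:3][N:2](C)[C@@H:7]1C`. As drawn, from left to right, this step is a 1,3-dipolar cycloaddition of a nitrile ylide to an imine. Two bonds are new on the product side, C4-C7 and N2-C3. And what is gone? The double bond of the imine: C7-N2 drops to a single bond. The triple bond of the ylide appears as a double bond on the right.

What are you looking at on each side? On the left you have two molecules. One is the nitrile ylide, drawn with a positive charge on N1 and a negative charge on C3. The other is the imine, drawn as its E isomer. The right side is one neutral molecule, a five-membered ring of three carbons and two nitrogens.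

What sits at the reacting atoms? C4 carries an ethyl group, C7 a methyl group and N2 another methyl group, while C3 is a methylene end. In the product, C7 is drawn as a stereocentre with one configuration.

Throughout this class two molecules become one; the level is B3LYP-D3(BJ)/def2-SVP in the gas phase, for geometries and harmonic frequencies too; both reaction energies are differences between the separate, relaxed molecules of the two sides, product side less reactant side. For this step the calculation gives a reaction energy of -62.1 kcal/mol in electronic energy and of -56.2 kcal/mol with zero-point energy: its correction is +5.9 kcal/mol. The correction is a change in zero-point energy, the energy that every vibration keeps even at absolute zero: two molecules end as one, so free motion has turned into further vibrations, and the product side holds more zero-point energy. Over all 22,029 computed steps in which two molecules become one, whatever their class, none larger than 28 non-hydrogen atoms, the median correction is +4.5 kcal/mol, four in five from +3.4 kcal/mol to +5.6 kcal/mol; for a step whose class is not counted, that gives: electronic reaction energy plus 4.5 kcal/mol, margin 1.1 kcal/mol. That count is mostly of cycloadditions, though, and a whole class of any kind can lie outside its margin. +5.9 kcal/mol is the median correction of 45 counted steps of this one class; four in five of them lie from +5.7 kcal/mol to +6.5 kcal/mol; this step lies inside that range. The finer rule puts the reaction energy with zero-point energy of a further step of the class at its electronic reaction energy plus 5.9 kcal/mol, margin 0.6 kcal/mol, that range's farthest reach from its median; the two margins come from how far the corrections scatter; the error of the level itself is in neither. This step by the coarser rule: -57.6 kcal/mol, against -56.2 kcal/mol from the calculation, a gap of 1.4 kcal/mol, outside that rule's margin of 1.1 kcal/mol. The class's rule on this step: -62.1 kcal/mol plus 5.9 kcal/mol gives -56.2 kcal/mol, which is the computed value to the tenth; on this step the class's rule is the closer of the two.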